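`C1[CH:3]=[CH:2][CH:9]=[CH:1]1.C1CC1[C:4](C1CC1)=[S:8]`

Two cyclopropyl groups sit on C4, the carbon of the carbon-sulfur double bond, and one methylene group stands between C3 and C1, the two ends of the diene, in `C1[CH:3]=[CH:2][CH:9]=[CH:1]1.C1CC1[C:4](C1CC1)=[S:8]>>C1CC1[C:4]1(C2CC2)[C@H:3]2C[C@H:1]([CH:9]=[CH:2]2)[S:8]1`. As drawn, from left to right, this step is a hetero-Diels-Alder reaction of a diene with a thiocarbonyl compound. What do you have on the left? One molecule is cyclopentadiene, a five-membered ring of C3, C2, C9, C1 and the methylene carbon, with double bonds at C3-C2 and C9-C1 and a single bond at C2-C9. The other is dicyclopropyl thioketone, with C4 double-bonded to S8. And on the right? You have one bicyclic sulfide, in which the methylene carbon bridges C3 and C1 and a new six-membered ring runs through C3, C2, C9, C1, S8 and C4. Which bonds are new? C3-C4 forms between two carbons, and C1-S8 forms between carbon and sulfur. Which bonds are gone? No link between two atoms is lost; the changes lie in bond order. C3-C2 drops to a single bond, C9-C1 drops to a single bond, C4-S8 drops to a single bond, and C2-C9 rises to a double bond. What else can you read at C3 and C1? Each bears one hydrogen and is drawn with a defined configuration. A reaction energy is the difference between the separate, relaxed molecules of the two sides; the geometries come from B3LYP-D3(BJ)/def2-SVP and stay the same at both levels; electronic energies in the gas phase are used throughout. The reaction energy of this step is -5.1 kcal/mol at B3LYP/def2-SVP, -17.9 kcal/mol at B3LYP-D3(BJ)/def2-SVP: the reaction energy shifts by -12.8 kcal/mol. In this class, with 160 steps counted, the shift has its median at -11.5 kcal/mol; -14.2 kcal/mol to -7.9 kcal/mol holds eight of ten; this step is among those counted and lies inside that span. For a further step in this class, the reaction energy at B3LYP-D3(BJ)/def2-SVP is estimated as the one at B3LYP/def2-SVP less 11.5 kcal/mol, allowing 3.6 kcal/mol, as far as that span reaches from the median; the margin is on the shift between the two levels alone, not on how accurate either level is. On this step: -5.1 kcal/mol less 11.5 kcal/mol gives -16.6 kcal/mol; the value computed at B3LYP-D3(BJ)/def2-SVP is -17.9 kcal/mol, 1.3 kcal/mol away, inside the margin; the rule aside, 12.8 kcal/mol separates the value at B3LYP/def2-SVP from the value at B3LYP-D3(BJ)/def2-SVP.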